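Which bonds have to be made and broken in `[Cl:5][C:7][Cl:3].FC[C:1]#[CH:2]>>FC[C:1]1=[CH:2][C@:7]1([Cl:5])[Cl:3]`? No bond breaks as drawn. Two bonds form, C7-C2 and C7-C1, and C1-C2 drops from a triple to a double bond. The step drawn here, read from left to right, is an addition of a singlet carbene to an alkyne (a cyclopropene forms).

What are the two molecules? The carbene `[Cl:5][C:7][Cl:3]` is a single carbon, C7, bonded to two chlorine atoms, Cl5 and Cl3, and to nothing else. It bears no hydrogen, and as drawn it has no formal charge. The alkyne `[CH:2]#[C:1]CF` is a chain of three carbons. C2 is the terminal alkyne carbon. C1 is the inner alkyne carbon, and the third carbon of the chain is a methylene group attached to C1.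

What sits at the reacting atoms? C2 bears one hydrogen. C1 bears the fluoromethyl group, so the two alkyne carbons that C7 has to bond to carry unlike groups. The fluorine atom stands on the methylene carbon, one atom removed from C1. Neither the methylene carbon nor the fluorine is bonded to C7 on either side of the reaction, and the drawn bonds of that group stay as they are.

What is new in the product? No atom leaves: the product holds every atom of the two molecules. `FC[C:1]1=[CH:2][C:7]1([Cl:5])[Cl:3]` has a three-membered ring of C1, C2 and C7, with the double bond between C1 and C2. C7 now bears its two chlorine atoms and two ring bonds, C1 bears the fluoromethyl group and C2 bears its hydrogen.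

Both barriers are electronic energies in the gas phase, counted from the complex of the two partners, on geometries from B3LYP-D3(BJ)/def2-SVP. The barriers here count from the complex to which the two molecules first bind: at B3LYP-D3(BJ)/def2-SVP it lies 4.9 kcal/mol below them, and from them the barrier would read -2.0 kcal/mol, a negative number. Keep basis-set superposition in mind: with a double-zeta basis, partners that sit close use each other's basis functions, so the complex and the saddle point both come out a few kcal/mol too low relative to the separated molecules.

This step's barrier is 2.9 kcal/mol at B3LYP-D3(BJ)/def2-SVP and 3.8 kcal/mol at B3LYP-D3(BJ)/def2-TZVP: it moves by +0.9 kcal/mol. Its class, 111 steps computed alike, has a median of +0.6 kcal/mol for that change, with eight of ten from 0.0 kcal/mol to +1.1 kcal/mol: this step lies inside that span. In eight of ten or more of these steps the class's median, added to the barrier at B3LYP-D3(BJ)/def2-SVP, gave the barrier at B3LYP-D3(BJ)/def2-TZVP to within 0.6 kcal/mol: on a next step of the class computed alike allow for that much. For this step the sum is 3.5 kcal/mol and the barrier at B3LYP-D3(BJ)/def2-TZVP 3.8 kcal/mol: 0.3 kcal/mol apart, within the allowance; taken as it is, the barrier at B3LYP-D3(BJ)/def2-SVP misses that at B3LYP-D3(BJ)/def2-TZVP by 0.9 kcal/mol; this step is one of the 111 steps counted.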